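`[H]/[N:3]=[C:2](\N)[NH:5][CH:8](C(C)N)[CH3:9]`

Bonds that change in this step: N3-H9 forms, C9-H9 breaks and C8-N5 breaks. Alongside these, C8-C9 rises to a double bond, C2-N5 rises to a double bond and C2-N3 drops to a single bond. The starting material is `[H]/[N:3]=[C:2](\N)[NH:5][CH:8](C(C)N)[CH3:9]`. N5 links the guanidine carbon C2 to the chain carbon C8, and C9 is the methyl group on C8 that carries H9. N3 is the imine nitrogen on C2. Passing H9 from C9 to N3 while C8 lets go of N5 splits the molecule into two parts: `N[C:2]([NH2:3])=[NH:5]` and the alkene `CC(N)[CH:8]=[CH2:9]`. At the saddle point the reacting atoms N3, C2, N5, C8, C9 and H9 form a ring of six atoms.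

Note to self on how the numbers were made. The saddle point and the minima on both sides of it were optimised at B3LYP-D3(BJ)/def2-SVP in the gas phase. Every other level is a single point on those same structures. Convention for these notes: what follows is electronic energy at B3LYP-D3(BJ)/def2-SVP in the gas phase wherever nothing else is named, with each barrier counted from the minimum at the reactant end of the path.

Questions I want answered. How high is the barrier at the level that produced the geometries? What do the three other levels give for it? What does the reaction energy come to at each level? By how much does each level move the barrier against the starting level?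

Barriers: with the saddle point and the minima on both sides kept as optimised at B3LYP-D3(BJ)/def2-SVP, the barrier in electronic energy above the minimum at the reactant end of the path in the gas phase comes to 48.4 kcal/mol at B3LYP-D3(BJ)/def2-SVP, 47.9 kcal/mol at B3LYP/def2-SVP, 51.7 kcal/mol at M06-2X/def2-TZVP and 51.6 kcal/mol at ωB97M-V/def2-TZVP.

Reaction energies next, taking the levels in that same order. For the level of the geometries the calculation finds a 13.6 kcal/mol reaction energy in electronic energy between the minima at the two ends of the path at B3LYP-D3(BJ)/def2-SVP in the gas phase. The second level on my list gives an 11.1 kcal/mol reaction energy in electronic energy between the minima at the two ends of the path at B3LYP/def2-SVP//B3LYP-D3(BJ)/def2-SVP in the gas phase. The third level on my list yields a 14.2 kcal/mol reaction energy in electronic energy between the minima at the two ends of the path at M06-2X/def2-TZVP//B3LYP-D3(BJ)/def2-SVP in the gas phase. The fourth comes out with a 13.4 kcal/mol reaction energy in electronic energy between the minima at the two ends of the path at ωB97M-V/def2-TZVP//B3LYP-D3(BJ)/def2-SVP in the gas phase.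

Now the shifts of the barrier, each taken against the level of the geometries. Going from B3LYP-D3(BJ)/def2-SVP to B3LYP/def2-SVP//B3LYP-D3(BJ)/def2-SVP, in electronic energy in the gas phase, moves the barrier, counted from the minimum at the reactant end of the path, by 0.5 kcal/mol, which counts as about the same. Going from B3LYP-D3(BJ)/def2-SVP to M06-2X/def2-TZVP//B3LYP-D3(BJ)/def2-SVP, in electronic energy in the gas phase, raises the barrier, counted from the minimum at the reactant end of the path, by 3.3 kcal/mol. Going from B3LYP-D3(BJ)/def2-SVP to ωB97M-V/def2-TZVP//B3LYP-D3(BJ)/def2-SVP, in electronic energy in the gas phase, raises the barrier, counted from the minimum at the reactant end of the path, by 3.2 kcal/mol.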